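Bonds to make and break, reading `[BH3-:1][NH3+:6].C1CC1[C:7](C1CC1)=[O:2]>>[BH2:1][NH2:6].C1CC1[CH:7](C1CC1)[OH:2]`: H6-O2 and H1-C7 form, H6-N6 and B1-H1 break. As drawn, from left to right, this step is a transfer of two hydrogens from an amine borane to a carbonyl group. On the left, `[BH3-:1][NH3+:6]` is a boron atom, B1, and a nitrogen atom, N6, joined by one bond. B1 carries three hydrogens, H1 among them, and a formal negative charge; N6 carries three hydrogens, H6 among them, and a formal positive charge. The other molecule, `[O:2]=[C:7](C1CC1)C1CC1`, is a ketone: C7 is double-bonded to O2 and has a cyclopropyl ring on each of its two remaining bonds, each ring with three carbons as drawn. New in `[OH:2][CH:7](C1CC1)C1CC1`: C7-O2 drops to a single bond, C7 bears the former H1, and O2 bears the former H6, which makes this molecule an alcohol. In `[BH2:1][NH2:6]`, B1 and N6 each bear two hydrogens, and neither atom has a formal charge. Counted from the separated molecules: electronic energies, gas phase, geometries from B3LYP-D3(BJ)/def2-SVP throughout. -6.2 kcal/mol: by so much this step's barrier moves from B3LYP/def2-SVP, 9.6 kcal/mol, to B3LYP-D3(BJ)/def2-SVP, 3.4 kcal/mol. In its class the 63 steps computed alike have a median move of -5.8 kcal/mol; eight of ten are found in the span from -6.6 kcal/mol to -4.8 kcal/mol: this step lies inside that span. The barrier at B3LYP-D3(BJ)/def2-SVP of a next step computed alike is estimated by its barrier at B3LYP/def2-SVP with the class's median added, give or take 1.0 kcal/mol: among the steps counted the allowance covered eight of ten or more. Left as they are, this step's two barriers are 6.2 kcal/mol apart; after the median is added the sum, 3.8 kcal/mol, stands 0.4 kcal/mol away, within the allowance. This step belongs to the 63 steps counted.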